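The bonds to be made and broken are read between the labelled atoms of the step as drawn: `CC[N-:9]/[N+:1](C)=[N:3]/C.C1[CH:6]=[CH:5]1>>CC[N:9]1[N:1](C)[N:3](C)[C@@H:6]2C[C@H:5]12`. As drawn, from left to right, this step is a 1,3-dipolar cycloaddition of an azimine to an alkene.

On the left stand two molecules. The azimine `CC[N-:9]/[N+:1](C)=[N:3]/C` is an open chain of three nitrogens, N9, N1 and N3. N9 carries an ethyl group and the formal negative charge; N1, the middle atom, carries a methyl group and the formal positive charge; N3 carries a methyl group and is joined to N1 by a double bond. The alkene `[CH:5]1=[CH:6]C1` is cyclopropene: C6 and C5 are the two carbons of the double bond, each with one hydrogen, and a methylene group bridges them in a three-membered ring. On the right stands one molecule, `CC[N:9]1[C@H:5]2C[C@H:6]2[N:3](C)[N:1]1C`. Two bonds form, N3-C6 and N9-C5. No bond is lost outright: N3-N1 drops to a single bond, and C6-C5 drops to a single bond. The new five-membered ring runs N9, N1, N3, C6, C5 and shares the C6-C5 edge with the three-membered ring. The product carries no formal charge, and C6 and C5 are stereocentres as drawn.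

Reaction energies are differences between the separate, relaxed molecules of the two sides; the energies are electronic, in the gas phase; one set of geometries, optimised at B3LYP-D3(BJ)/def2-SVP, serves both levels. This step's reaction energy reads -55.7 kcal/mol at B3LYP-D3(BJ)/def2-SVP and -48.2 kcal/mol at B3LYP-D3(BJ)/def2-TZVP: the reaction energy shifts by +7.5 kcal/mol. In this class, with 232 steps counted, the median shift is +10.0 kcal/mol and eight of ten fall between +8.5 kcal/mol and +11.5 kcal/mol; among those counted, this step lies under that span. On a further step of the class, add 10.0 kcal/mol to the value at B3LYP-D3(BJ)/def2-SVP, and the result estimates its reaction energy at B3LYP-D3(BJ)/def2-TZVP, allowing 1.5 kcal/mol, as far as that span reaches from the median; it is the shift's spread that the margin measures: how near either level comes to the true value is another matter. Worked on this step, -55.7 kcal/mol plus 10.0 kcal/mol makes -45.7 kcal/mol; at B3LYP-D3(BJ)/def2-TZVP the calculation gives -48.2 kcal/mol; the difference, 2.5 kcal/mol, is outside the margin.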